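Start with who sits where in `C/[N:6]=[CH:2]/[CH:9]=[C:3](/c1ncco1)[CH3:8]>>C[NH:6]/[CH:2]=[CH:9]\[C:3](c1ncco1)=[CH2:8]`. N6 carries a methyl group and a double bond to C2. C2 is joined to C9, and C9 has a double bond to C3. C3 carries the oxazole ring and a methyl group, C8, and H8 is one of the hydrogens of that methyl group. Comparing the two sides, H8 ends up on N6: the H8-N6 bond forms and the H8-C8 bond breaks. C8-C3 rises to a double bond and C9-C2 rises to a double bond, while C3-C9 drops to a single bond and C2-N6 drops to a single bond.

As drawn, from left to right, this step is a [1,5] sigmatropic shift of hydrogen from a methyl group, cis to the imine carbon and facing the lone pair of nitrogen, to the nitrogen of a 1-azadiene, giving a dienamine.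

The saddle point and the minima on both sides were optimised at B3LYP-D3(BJ)/def2-SVP in the gas phase, and each other level named below is a single point on those structures. How high is the barrier at each of them? If I quote a barrier for this step, how much does the number depend on the level I quote? And how do the two ends of the step compare?

What follows is electronic energy at B3LYP-D3(BJ)/def2-SVP in the gas phase, with each barrier counted from the reactant at its lowest located minimum, wherever nothing else is named.

I take the shifts first, each counted from the level of the geometry. Start with the level that keeps the functional and changes the basis set: from B3LYP-D3(BJ)/def2-SVP to B3LYP-D3(BJ)/6-31G(d)//B3LYP-D3(BJ)/def2-SVP the barrier, counted from the reactant at its lowest located minimum, rises by 4.1 kcal/mol; both barriers are in electronic energy in the gas phase. Two other levels share a basis set of their own, so I read them next. For the first of the pair, from B3LYP-D3(BJ)/def2-SVP to PBE0-D3(BJ)/def2-TZVP//B3LYP-D3(BJ)/def2-SVP the barrier, counted from the reactant at its lowest located minimum, moves by 0.4 kcal/mol: the two values count as about the same; both barriers are in electronic energy in the gas phase. For the second, from B3LYP-D3(BJ)/def2-SVP to ωB97M-V/def2-TZVP//B3LYP-D3(BJ)/def2-SVP the barrier, counted from the reactant at its lowest located minimum, rises by 4.6 kcal/mol; both barriers are in electronic energy in the gas phase. The last two levels also share a basis set. With the first of these, from B3LYP-D3(BJ)/def2-SVP to M06-2X/6-311+G(d,p)//B3LYP-D3(BJ)/def2-SVP the barrier, counted from the reactant at its lowest located minimum, rises by 3.7 kcal/mol; both barriers are in electronic energy in the gas phase. With the second, from B3LYP-D3(BJ)/def2-SVP to ωB97X-D/6-311+G(d,p)//B3LYP-D3(BJ)/def2-SVP the barrier, counted from the reactant at its lowest located minimum, rises by 3.6 kcal/mol; both barriers are in electronic energy in the gas phase.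

Now the barriers themselves, in that same order. Moving H8 from C8 to N6 means passing a 27.5 kcal/mol barrier in electronic energy above the reactant at its lowest located minimum at B3LYP-D3(BJ)/def2-SVP in the gas phase. The change of basis set leaves the step with a 31.6 kcal/mol barrier in electronic energy above the reactant at its lowest located minimum at B3LYP-D3(BJ)/6-31G(d)//B3LYP-D3(BJ)/def2-SVP in the gas phase. The first pair comes next, with a 27.9 kcal/mol barrier in electronic energy above the reactant at its lowest located minimum at PBE0-D3(BJ)/def2-TZVP//B3LYP-D3(BJ)/def2-SVP in the gas phase. Its partner gives the step a 32.1 kcal/mol barrier in electronic energy above the reactant at its lowest located minimum at ωB97M-V/def2-TZVP//B3LYP-D3(BJ)/def2-SVP in the gas phase. The second pair opens with a 31.2 kcal/mol barrier in electronic energy above the reactant at its lowest located minimum at M06-2X/6-311+G(d,p)//B3LYP-D3(BJ)/def2-SVP in the gas phase. Beside it stands a 31.1 kcal/mol barrier in electronic energy above the reactant at its lowest located minimum at ωB97X-D/6-311+G(d,p)//B3LYP-D3(BJ)/def2-SVP in the gas phase.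

That leaves the two ends of the step, `C/N=C/C=C(\C)c1ncco1` and `C=C(/C=C\NC)c1ncco1`. How do they compare, taken in the same order of levels? For the step as drawn, the calculation has a reaction energy of 1.7 kcal/mol in electronic energy between the reactant and the product, each at its lowest located minimum at B3LYP-D3(BJ)/def2-SVP in the gas phase. The change of basis set brings a reaction energy of 7.1 kcal/mol in electronic energy between the reactant and the product, each at its lowest located minimum at B3LYP-D3(BJ)/6-31G(d)//B3LYP-D3(BJ)/def2-SVP in the gas phase. Next comes a reaction energy of 3.9 kcal/mol in electronic energy between the reactant and the product, each at its lowest located minimum at PBE0-D3(BJ)/def2-TZVP//B3LYP-D3(BJ)/def2-SVP in the gas phase. Then comes a reaction energy of 5.8 kcal/mol in electronic energy between the reactant and the product, each at its lowest located minimum at ωB97M-V/def2-TZVP//B3LYP-D3(BJ)/def2-SVP in the gas phase. The second pair opens with a reaction energy of 5.2 kcal/mol in electronic energy between the reactant and the product, each at its lowest located minimum at M06-2X/6-311+G(d,p)//B3LYP-D3(BJ)/def2-SVP in the gas phase. Beside it stands a reaction energy of 4.6 kcal/mol in electronic energy between the reactant and the product, each at its lowest located minimum at ωB97X-D/6-311+G(d,p)//B3LYP-D3(BJ)/def2-SVP in the gas phase.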